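`C=[C:7]([OH:3])[C:4](C)=[C:6](N)N`

C6-O3 has to be made and C7-O3 broken in `C=[C:7]([OH:3])[C:4](C)=[C:6](N)N>>C=[C:7]=[C:4](C)[C:6](N)(N)[OH:3]`: how far does the barrier of this step differ between two kinds of calculation, and what allowance does that give for another step of its class? This step is classed by the bonds that change in it: a carbon-oxygen bond forms, a carbon-oxygen bond breaks, a carbon-carbon single bond becomes a double bond and a carbon-carbon double bond becomes a single bond; the other members are steps that start from one molecule, taken from two public data sets and computed anew, that share this pattern. In the steps of one class the same bonds change and the same ones share an atom; the members have at most 10 non-hydrogen atoms.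

The reactant is an open-chain diene: a methylene end is doubly bonded to C7, C7 is singly bonded to C4, and C4 is doubly bonded to C6. C7 carries the hydroxyl group, whose oxygen is O3, and this end of the chain is an enol. C4 carries a methyl group. C6 carries two amino groups and has no bond to oxygen in the reactant. The hydroxyl group passes from C7 to C6, the carbon on the far side of C4. C6-C4 drops to a single bond, and C7-C4 rises to a double bond. At the saddle point, O3, C7, C4 and C6 form a ring of four atoms. The product is an allene: C7 now bears no substituent and has two double bonds, one to the methylene carbon and one to C4, while C6 bears the hydroxyl group beside its two amino groups.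

Geometries from B3LYP-D3(BJ)/def2-SVP; on them electronic energies in the gas phase, barriers from the minimum at the reactant end of the path. 67.3 kcal/mol at B3LYP-D3(BJ)/def2-SVP, 66.6 kcal/mol at ωB97M-V/def2-TZVP: this step's barrier moves by -0.7 kcal/mol between the two. Among the 302 steps of its class computed alike the median move is +0.7 kcal/mol; between -1.5 kcal/mol and +4.4 kcal/mol lie eight of ten: this step lies inside that span. A median move of +0.7 kcal/mol is less than the scatter around it: the allowance counts for more than the median; for a next step computed alike expect the barrier at ωB97M-V/def2-TZVP within 3.7 kcal/mol of its barrier at B3LYP-D3(BJ)/def2-SVP plus the class's median: it held in eight of ten or more of these steps. Left as it stands, this step's 67.3 kcal/mol at B3LYP-D3(BJ)/def2-SVP lies 0.7 kcal/mol from its barrier at ωB97M-V/def2-TZVP; the class's median added gives a sum of 68.0 kcal/mol, 1.4 kcal/mol away: within the allowance; here the barrier at B3LYP-D3(BJ)/def2-SVP taken as it is lies nearer than the sum. This step is one of the 302 steps counted.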